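Let us put on the board what the forecaster could see, and what not. It had the two drawn structures, `C=C(/C=C\C)c1ccc([N+](=O)[O-])cc1` and `C=C/C=C(\C)c1ccc([N+](=O)[O-])cc1`, the list of bonds that change, and the question; it had no number from the calculation. With labels the step reads `O=[N+]([O-])c1ccc([C:9](=[CH2:2])/[CH:3]=[CH:6]\[CH3:1])cc1>>O=[N+]([O-])c1ccc(/[C:9]([CH3:2])=[CH:3]/[CH:6]=[CH2:1])cc1`.

We can read the drawing ourselves. The chain runs from C2 through C9, C3 and C6 to C1, and the nitrophenyl group hangs on C9 on both sides of the arrow. H1 starts on the methyl carbon C1 and ends on C2. H1-C1 breaks and H1-C2 forms. C1-C6 rises to a double bond and so does C3-C9. C6-C3 drops to a single bond, and C9-C2 drops to a single bond as well. Nothing in the ring or the nitro group is redrawn.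

Now the reasoning from the structures alone. The forecaster pictured a hydrogen shared between the two chain ends while the pi bonds of the carbons in between shift. It reasoned that no charge separation should arise, so the aryl group and its nitro substituent should matter only mildly to the barrier. The forecaster thought the aryl group would stabilise both ends and the transition state to a comparable degree, and it reasoned that this might take a touch off the barrier of the bare hydrocarbon. The barrier was expected to be high because the hydrogen would have to bridge two carbons while the pi system reorganises. On geometry, the forecaster argued that the two termini should be alike and that the two sides should lie close in energy, so it expected a nearly symmetric transition state. Both bonds to H1 should then be stretched to about the same length, and the forming one was expected to be marginally the longer, since the forecaster thought the product would be slightly the more stable side.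

We turn to the optimised saddle point, starting with the geometry around H1. At the start of the path we have H1-C1 at 1.10 Å at the reactant end of the path. For the new bond the saddle point has H1-C2 at 1.43 Å at the transition state. On that distance, the forecast of 1.44 Å for H1-C2 is 0.01 Å longer than the calculated value and counts as a hit. The old bond stands as H1-C1 at 1.43 Å. The forecast of 1.42 Å for H1-C1 is 0.01 Å shorter than the calculated value and counts as a hit.

How far have the bonds come at that point? A word on terms before we answer: by bond order is meant the Wiberg bond order in the IAO basis, by charge the IAO charge, at B3LYP-D3(BJ)/def2-SVP. In the calculation we find an H1-C2 bond order of 0.47 at the transition state and an H1-C1 bond order of 0.46. Along the carbon chain there is a C1-C6 bond order of 1.37, a C3-C9 bond order of 1.37 and a C6-C3 bond order of 1.49. Expressed as progress, the two forming and breaking bonds have made 50% of their change in bond order on average. Regarding where the saddle point sits on the path, the blind forecast that the transition state would be central holds: this is a central transition state.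

That leaves the height. Our convention: energies are given in enthalpy at ωB97M-V/def2-TZVP//B3LYP-D3(BJ)/def2-SVP in the gas phase, unless something else is named, and a barrier is counted from the minimum at the reactant end of the path. The climb from `C=C(/C=C\C)c1ccc([N+](=O)[O-])cc1` comes out as a barrier of 33.8 kcal/mol in enthalpy above the minimum at the reactant end of the path at ωB97M-V/def2-TZVP//B3LYP-D3(BJ)/def2-SVP in the gas phase. Against this number, the blind forecast of 34.0 kcal/mol for the barrier in enthalpy above the minimum at the reactant end of the path at ωB97M-V/def2-TZVP//B3LYP-D3(BJ)/def2-SVP in the gas phase lies 0.2 kcal/mol over the calculated value and counts as a hit.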